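`c12cc(F)ccc2OC[C@@H](O1)[CH2:1][N:7]1[CH2:2][CH2:6][CH:4]([CH2:8][CH2:3]1)[n:5]1c(nc2cccc(c12)Cl)O`

This molecule strings its rings along one chain: a benzimidazole bearing a hydroxyl group and a chlorine, then a piperidine, then a fluorinated benzodioxane. N5 of the benzimidazole is bonded to C4 of the piperidine, and N7 of the piperidine carries the methylene C1, which leads into the dioxane ring of the benzodioxane.

`c12cc(F)ccc2OC[C@@H](O1)[CH2:1][N:7]1[CH2:2][CH2:6][CH:4]([CH2:8][CH2:3]1)[n:5]1c(nc2cccc(c12)Cl)O`

The moving part is the piperidine ring, C6-C2-N7-C3-C8-C4, with N7 and C4 across from each other. What happens here is a piperidine ring moving out of its chair. In the chair, C1 on N7 is equatorial and N5 on C4 is equatorial. A chair stands at the start and a twist-boat at the end. The numbers below came after a forecast made from the drawing alone. The neural network potential OrbMol v2 gave the energies and structures.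

The forecaster started from the familiar saturated ring: leaving the chair forced several ring torsions through near-eclipsed arrangements, with a half-chair-like crest on the way to the flexible twist-boat. Swapping one carbon for N7 seemed to soften this a little, as torsions about carbon-nitrogen bonds cost less and the nitrogen carried a lone pair in place of a hydrogen, yet the longer-range strain stayed much the same. Both substituents were judged to matter little at the crest, with C1 staying roughly pseudo-equatorial, N7 free to flatten partly or invert, and the bicyclic group on C4 keeping a pseudo-equatorial position in the twist-boat. The chlorine beside N5 already crowded C4 and its hydrogen in the chair, and the forecaster allowed the aromatic group a little rotation, worth only a small offset. The hydroxyl group lay too far from N7 for a stabilizing hydrogen bond, and the fluorinated benzodioxane was taken as a spectator. The forecast was therefore near-parent behaviour: a barrier just under that of the all-carbon ring, and a twist-boat lying part way up that climb.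

The measure is gas-phase electronic energy, from the first minimum, unless noted. The calculation gave a climb of 10.1 kcal/mol in electronic energy to the saddle point. The barrier rests on a single initial conformer. For the barrier in electronic energy the forecast came to 10.3 kcal/mol, 0.2 kcal/mol too high. The end lies 7.0 kcal/mol above the start in electronic energy. The guess for end minus start in electronic energy, 5.5 kcal/mol, turned out 1.5 kcal/mol too low. The potential aims to copy ωB97M-V with def2-TZVPD. The crest carries a barrier of 10.6 kcal/mol in free energy at 298 K, low modes treated after Grimme. In free energy at 298 K the end lies at 7.0 kcal/mol against the start. The twist-boat sits behind a barrier of 3.1 kcal/mol in electronic energy for the way back. At the saddle point the sum of the three bond angles at N7 comes to 350°; it is about 340° in the chair and about 355° in the twist-boat. The total pucker of the ring reads 0.56 Å at the transition state, against 0.58 Å in the chair and 0.71 Å in the twist-boat. This is the first leg of a ring inversion; the way on to the other chair was not computed.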